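`COC[C:4](=[C:8]=[O:6])[C:5](C)=[O:9].CO[C:10]#[CH:7]>>COC[c:4]1[c:8](=[O:6])[cH:7][c:10](OC)[o:9][c:5]1C`

`C[C:5](=[O:9])[C:4](c1cccnc1)=[C:8]=[O:6].CO[C:10]#[CH:7]>>CO[c:10]1[o:9][c:5](C)[c:4](-c2cccnc2)[c:8](=[O:6])[cH:7]1`

The two reactions shown share their class: either one, taken from left to right as drawn, is a [4+2] cycloaddition of an alpha-oxoketene with an alkyne to a 4H-pyran-4-one.

The methoxymethyl member and the 3-pyridyl member have the same alkyne on the left-hand side, `[CH:7]#[C:10]OC`, which carries a methoxy group on C10 and a hydrogen on C7. Beside it stands an alpha-oxoketene: `COC[C:4](=[C:8]=[O:6])[C:5](C)=[O:9]` in the methoxymethyl member, `C[C:5](=[O:9])[C:4](=[C:8]=[O:6])c1cccnc1` in the 3-pyridyl member. In each of these, C4 is doubly bonded to C8, C8 is doubly bonded to O6, and C4 is singly bonded to C5, the carbonyl carbon of an acetyl group whose oxygen is O9. On the right-hand side of each reaction stands one molecule with a six-membered ring: `COC[c:4]1[c:5](C)[o:9][c:10](OC)[cH:7][c:8]1=[O:6]` and `CO[c:10]1[cH:7][c:8](=[O:6])[c:4](-c2cccnc2)[c:5](C)[o:9]1`. Two bonds form, O9-C10 and C8-C7, and they close a ring that runs through O9, C5, C4, C8, C7 and C10. The drawing breaks no bond outright. O9-C5 drops to a single bond, C4-C8 drops to a single bond, and C5-C4 rises to a double bond. The triple bond C10-C7 is drawn as a double bond on the right-hand side.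

The one group that is changed is the substituent on C4, on both sides of each reaction: a methoxymethyl group joined through its methylene carbon, or a 3-pyridyl group joined through a ring carbon. It therefore sits on an atom whose bonds to C5 and C8 change. C4 is next to C8, where the new bond to C7 forms.

A reaction energy is, for both members, the difference between the separate, relaxed molecules of the two sides, left-hand side subtracted from right-hand side; lower means more negative or less positive, and a lower member is named only where the two differ by more than 1.0 kcal/mol; the four reaction energies are electronic energies, computed at B3LYP-D3(BJ)/def2-SVP; the four numbers rest on the structures optimised in the gas phase. In the gas phase, -77.1 kcal/mol is computed as the reaction energy of the methoxymethyl member, -76.9 kcal/mol as that of the 3-pyridyl member; the two differ by 0.2 kcal/mol: too close to call. Taken in a conductor-like polarizable continuum model of acetonitrile, the reaction energy is -76.1 kcal/mol in the methoxymethyl member's case and -77.4 kcal/mol in the 3-pyridyl member's; the two differ by 1.3 kcal/mol, with the 3-pyridyl member the lower. The 3-pyridyl member's reaction energy less the methoxymethyl member's equals the energy of an exchange on paper, in which the 3-pyridyl member's reaction runs forwards and the methoxymethyl member's backwards. The step from the gas phase to the conductor-like model of acetonitrile changes the reaction energy of the methoxymethyl member by +1.0 kcal/mol and that of the 3-pyridyl member by -0.5 kcal/mol; the difference reads +0.2 kcal/mol in the gas phase and -1.3 kcal/mol in the conductor-like model of acetonitrile and so changes by 1.5 kcal/mol. The count for this class covers 333 pairs built from 229 reactions: the median shift of a reaction energy is 0.9 kcal/mol in size, the median change of a difference 0.4 kcal/mol; eight in ten differences change by 1.1 kcal/mol or less; ranking is possible in the gas phase for 217 pairs: in the conductor-like model of acetonitrile the ranking comes out the same in 196, opposite in 1, too close to call in 20; the pairs counted for the class include this pair. Given a further pair from this class, carry the difference in the gas phase over unchanged; eight times out of ten the difference in the conductor-like model of acetonitrile lies within 1.1 kcal/mol of that; of the 217 ranked pairs the ranking survives in 196; single reaction energies are shifted at least twice as much, 0.9 kcal/mol against 0.4 kcal/mol in the median; what is measured is the change of medium, not the error of the continuum model. This pair's own difference changes by 1.5 kcal/mol between the two settings, outside the rule's 1.1 kcal/mol; no ranking can be given in the gas phase; in the conductor-like model of acetonitrile the 3-pyridyl member is the lower.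

How often such an estimate holds was counted on some computed cases of the class; for further cases it may hold less often.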